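At the reactant end nothing has moved yet, and the two partners lie side by side: the amide `C[C:5](N)=[O:3]` and the three-membered ring amine `CC1(C)[NH:4][CH2:7]1`. In the amide, C5 carries a methyl group, an amino group and a double bond to O3. In the small ring, N4 holds H4, and its neighbour C7 holds H7. The other ring carbon bears two methyl groups and takes no part.

The products are `CC1(C)[N:4]=[CH:7]1` and `C[CH:5](N)[OH:3]`. Reading one side against the other shows what has to happen. H7 leaves C7 and ends up on C5: C7-H7 breaks and H7-C5 forms. H4 leaves N4 and ends up on O3: N4-H4 breaks and H4-O3 forms. In the ring, C7-N4 rises to a double bond; in the amide, C5-O3 drops to a single bond. The amine hands two hydrogens across to the carbonyl group, and the reacting atoms C7, H7, C5, O3, H4 and N4 make up a ring of six at the transition state.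

Three things are open. Does the path run through in one go, or is there a stop on the way? Where on the path does the transition state lie? And how high is the climb?

Two conventions are needed for what comes next. By bond order is meant the Wiberg bond order in the IAO basis. For the energies, unless something else is named, an energy here is an electronic energy at B3LYP-D3(BJ)/def2-SVP in the gas phase, and a barrier is counted from the complex of the two partners.

On the course of the path, the path runs in one stage.

Now to the four bonds to hydrogen at a point near the reactant end. What matters here is how close H7 has come to C5 and H4 to O3, and how tightly C7 and N4 still hold on. The calculation finds that at 24% of the stretch of the path in which the bonds change the electronic energy at B3LYP-D3(BJ)/def2-SVP in the gas phase is 34.2 kcal/mol above the complex of the two partners, with H7-C5 at 1.70 Å (bond order 0.10), H4-O3 at 1.50 Å (0.15), C7-H7 at 1.11 Å (0.84), N4-H4 at 1.04 Å (0.77).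

Next comes the position of the top: the transition state comes at 49% of the stretch of the path in which the bonds change. Going by the bonds themselves, judged by how far the bond changes have come, the transition state is late. Within each transfer the question is whether the old bond and the new bond keep pace. For the hydrogen travelling between the carbons, C7-H7 and H7-C5 are about equally far along at the transition state. For the hydrogen travelling from nitrogen to oxygen, H4-O3 and N4-H4 are about equally far along at the transition state.

How high is that top? The optimised saddle point stands for a barrier in electronic energy above the complex of the two partners at B3LYP-D3(BJ)/def2-SVP in the gas phase that comes to 61.9 kcal/mol. On the same geometry, the second method returns a barrier in electronic energy above the complex of the two partners at ωB97M-V/def2-TZVP//B3LYP-D3(BJ)/def2-SVP in the gas phase that comes to 68.1 kcal/mol.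

Past the top, the thing to check is where the two hydrogens now sit and what remains of their old bonds to C7 and N4. On the product side, at 75% of the stretch of the path in which the bonds change the electronic energy at B3LYP-D3(BJ)/def2-SVP in the gas phase is 55.8 kcal/mol above the complex of the two partners, with H7-C5 at 1.11 Å (bond order 0.81), H4-O3 at 0.99 Å (0.72), C7-H7 at 1.71 Å (0.11), N4-H4 at 1.63 Å (0.16).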